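`C/[CH:7]=[CH:6]\[NH:9][C:5](N)=O`

Look for two bonds in this reaction, C5-C7, which has to be made, and N9-C5, which has to be broken: `C/[CH:7]=[CH:6]\[NH:9][C:5](N)=O>>[H]/[N:9]=[CH:6]/[C@H:7](C)[C:5](N)=O`. What is called its class here: steps of two public data sets, computed anew, whose bonds form, break and change in order between the same elements and in the same pattern as this one's.

What are you looking at on the left? It is a urea. C5 is its carbonyl carbon, and it bears an oxygen, an amino group and N9. N9 carries one hydrogen and links the urea to a propenyl chain through C6. That chain has its double bond between C6 and C7. C6 bears one hydrogen, and C7 bears one hydrogen and a methyl group. Neither molecule as drawn holds a ring.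

And what has to happen? C5 parts from N9 and becomes attached to C7, taking its oxygen and its amino group with it. So N9-C5 breaks and C5-C7 is the new bond. In the same step N9-C6 rises to a double bond, and C6-C7 drops to a single bond. Does any hydrogen change its atom? No: as drawn, N9, C6 and C7 each keep the one hydrogen they had.

Where does that leave you on the right? The new molecule is a primary amide that also carries an imine. C7 is now a stereocentre, drawn as one configuration, and it bears C5, C6, the methyl group and its hydrogen. N9 is now an imine nitrogen, bonded to C6 and its hydrogen.

And the shape of the transition state? At the saddle point the reacting atoms C5, N9, C6 and C7 form a ring of four atoms.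

Gas phase, electronic energies, barriers from the minimum at the reactant end of the path; the geometries come from B3LYP-D3(BJ)/def2-SVP. This step's barrier reads 72.0 kcal/mol at B3LYP/def2-SVP and 71.6 kcal/mol at B3LYP-D3(BJ)/def2-SVP, a move by -0.4 kcal/mol. For that change the class's median is -0.1 kcal/mol over 196 steps computed alike; eight of ten lie between -1.3 kcal/mol and +0.7 kcal/mol; this step lies inside that span. The class's median move, -0.1 kcal/mol, is small: what counts on a next step of this class computed alike is the allowance: the barrier at B3LYP/def2-SVP with the median added came within 1.2 kcal/mol of the barrier at B3LYP-D3(BJ)/def2-SVP in eight of ten or more of these steps. For this step too the sum came within the allowance: 71.9 kcal/mol, 0.3 kcal/mol from its barrier at B3LYP-D3(BJ)/def2-SVP; with nothing added the two barriers lie 0.4 kcal/mol apart; this step is itself among the 196 steps counted.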